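`CC(=O)[C:4]#[N+:3][N-:6]C.C1COC([C:2]#[N:5])O1`

C4-N5 and N6-C2 are the two bonds to be made in `CC(=O)[C:4]#[N+:3][N-:6]C.C1COC([C:2]#[N:5])O1>>CC(=O)[c:4]1[n:3][n:6](C)[c:2](C2OCCO2)[n:5]1`, and what is there to break?

The step drawn here, read from left to right, is a 1,3-dipolar cycloaddition of a nitrile imine to a nitrile.

No bond breaks outright as drawn. C4-N3 and N5-C2, each drawn triple on the left, stand as ring bonds on the right.

What is each molecule on the left? In `C[N-:6][N+:3]#[C:4]C(C)=O`, C4 is joined by its triple bond to N3, which carries the positive formal charge, and N3 is bonded to N6, which carries the negative one. An acetyl group sits on C4 and a methyl group on N6. In `[N:5]#[C:2]C1OCCO1`, C2 and N5 make up the cyano group. C2 is bonded to the carbon that lies between the two oxygens of a five-membered ring of three carbons and two oxygens.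

What stands on the right? The product `CC(=O)[c:4]1[n:5][c:2](C2OCCO2)[n:6](C)[n:3]1` is a neutral triazole, a five-membered ring that runs C4, N3, N6, C2, N5 and back to C4. The formal charges of N3 and N6 are gone. N3 and N5 carry no substituent, and N6 is the one ring nitrogen with a group on it.

A reaction energy is the difference between the separate, relaxed molecules of the two sides; all energies are electronic energies in the gas phase; only the level of the energy changes: the geometries are those of B3LYP-D3(BJ)/def2-SVP.

At B3LYP/def2-SVP this step's reaction energy is -80.4 kcal/mol; at B3LYP-D3(BJ)/def2-SVP it is -86.8 kcal/mol: the reaction energy shifts by -6.4 kcal/mol.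

In this class, with 63 steps counted, the median shift is -6.2 kcal/mol, with eight of ten between -7.2 kcal/mol and -4.5 kcal/mol; among those counted, this step lies inside that span.

On a further step of the class, its reaction energy at B3LYP/def2-SVP less 6.2 kcal/mol stands for the one at B3LYP-D3(BJ)/def2-SVP, with a margin of 1.7 kcal/mol, that span's farthest reach from its median; such a margin covers the move from one level to the other and says nothing of the error left at the second.

On this step: -80.4 kcal/mol less 6.2 kcal/mol gives -86.6 kcal/mol, against -86.8 kcal/mol at B3LYP-D3(BJ)/def2-SVP; 0.2 kcal/mol apart, inside the margin.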